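For the step `Fc1ccc([N:6]=[N+:1]=[N-:4])cc1.C/[CH:3]=[CH:7]/[N+](=O)[O-]>>C[C@H:3]1[N:4]=[N:1][N:6](c2ccc(F)cc2)[C@@H:7]1[N+](=O)[O-]`, how high is the barrier, how long are the two forming bonds at the transition state, and what does that transition state look like?

The forecaster reasoned that the nitro group would leave C3 as the electrophilic end of the alkene. As drawn, from left to right, this step is a 1,3-dipolar cycloaddition of an azide to an alkene. Partner A is `[N-:4]=[N+:1]=[N:6]c1ccc(F)cc1`, which bears N1, N4 and N6, and partner B is `C/[CH:3]=[CH:7]/[N+](=O)[O-]`, which bears C3 and C7.

In the drawn product N4 is bonded to C3 and N6 is bonded to C7, so two bonds form and a five-membered ring closes. C3 carries the methyl group, C7 carries the nitro group and N6 carries the aryl ring. That ring bears a fluorine atom opposite the nitrogen. C7-C3 drops to a single bond, and N6-N1 drops to a single bond as well. The three nitrogen atoms stay joined as a chain inside the new ring.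

The forecaster mistook the terminal nitrogen N4 for the nucleophilic end, which in an azide is the substituted nitrogen, N6. On that mistaken view, it reasoned that N6 would be a poor donor because of its aryl group. The azide was thought to donate into the alkene, with N4 reaching toward C3. The forecaster expected N4-C3 to be the tighter contact at the transition state, and it reasoned that N6-C7 would stay considerably longer. The forecaster reasoned that the activated alkene would help the barrier and that a sluggish aryl azide would work against it. The forecaster concluded that one advanced bond and one long bond would make the transition state central.

The path has a single stage. For the contact at C3, the optimised structure has an N4-C3 distance of 2.02 Å at the transition state. The forecast of 2.05 Å for N4-C3 came out 0.03 Å too long, which counts as a hit. At the carbon bearing the nitro group, the computed saddle point shows an N6-C7 distance of 2.13 Å. The forecast of 2.45 Å for N6-C7 came out 0.32 Å too long. The finished ring has an N4-C3 distance of 1.48 Å at the product end of the path and an N6-C7 distance of 1.42 Å.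

The charges are IAO charges and the bond orders are of Wiberg's kind, in the IAO basis, at B3LYP-D3(BJ)/def2-SVP. The new contacts carry N4-C3 with a bond order of 0.43 at the transition state and N6-C7 with a bond order of 0.32. The bonds inherited from the two partners stand at N6-N1 with a bond order of 1.41, C7-C3 with a bond order of 1.44 and N4-N1 with a bond order of 2.06. The two forming bonds have made 37% of their change in bond order on average, and the structure has a synchronicity of 0.84 at the transition state. Now the look of the transition state: the blind forecast that the transition state would be central does not hold: this is an early transition state.

Turning to the orbitals of the two partners, the gap from the HOMO of partner B to the LUMO of partner A at B3LYP-D3(BJ)/def2-SVP, 6.8 eV, is larger than the gap from the HOMO of partner A to the LUMO of partner B at B3LYP-D3(BJ)/def2-SVP, 4.0 eV.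

The energies remain. For these, unless something else is named, barriers are counted from the complex of the two partners and given in electronic energy, in the gas phase, at ωB97M-V/def2-TZVP//B3LYP-D3(BJ)/def2-SVP. The step as a whole carries a -25.6 kcal/mol reaction energy between the minima at the two ends of the path, in electronic energy at ωB97M-V/def2-TZVP//B3LYP-D3(BJ)/def2-SVP in the gas phase. Distortion is the next item: the electronic distortion energy of partner B at B3LYP-D3(BJ)/def2-SVP in the gas phase, 9.5 kcal/mol, is smaller than that of partner A, 23.9 kcal/mol. The first figure for the climb is a barrier that comes to 19.6 kcal/mol above the complex of the two partners, in electronic energy at B3LYP-D3(BJ)/def2-SVP in the gas phase. The 23.9 kcal/mol of electronic energy to distort partner A, the 9.5 kcal/mol of electronic energy to distort partner B and the electronic interaction energy of -21.0 kcal/mol between them add up to the barrier of 12.4 kcal/mol in electronic energy above the separated molecules at B3LYP-D3(BJ)/def2-SVP in the gas phase. The depth of the complex is no sharp number here: in a double-zeta basis close partners borrow each other's basis functions, and that lowers both the complex and the transition state by a few kcal/mol against the separated molecules.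

As for the medium, the barrier, counted from the separated molecules, rises by 2.2 kcal/mol on the way from the gas phase into a conductor-like polarizable continuum model of acetonitrile, at B3LYP-D3(BJ)/def2-SVP, in electronic energy. With the second model of that solvent, the barrier, counted from the separated molecules, moves by 1.0 kcal/mol on the way from the gas phase into the SMD (solvation model based on density) continuum model of acetonitrile, at B3LYP-D3(BJ)/def2-SVP, in electronic energy: the two values count as about the same. For toluene, the barrier, counted from the separated molecules, rises by 1.3 kcal/mol on the way from the gas phase into a conductor-like polarizable continuum model of toluene, at B3LYP-D3(BJ)/def2-SVP, in electronic energy. The second model of toluene adds this: the barrier, counted from the separated molecules, moves by 0.4 kcal/mol on the way from the gas phase into the SMD (solvation model based on density) continuum model of toluene, at B3LYP-D3(BJ)/def2-SVP, in electronic energy: the two values count as about the same.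

The barrier itself closes the answer. The calculation gives a barrier that comes to 24.1 kcal/mol above the complex of the two partners, in electronic energy at ωB97M-V/def2-TZVP//B3LYP-D3(BJ)/def2-SVP in the gas phase. The blind forecast of 15.5 kcal/mol for the barrier in electronic energy above the complex of the two partners at ωB97M-V/def2-TZVP//B3LYP-D3(BJ)/def2-SVP in the gas phase came out 8.6 kcal/mol too low.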